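`CO[C:4]1=[CH:8][CH:6]=[CH:3][CH2:7][S:1](=O)(=O)[CH2:2]1>>CO[C:4](/[CH:8]=[CH:6]\[CH:3]=[CH2:7])=[CH2:2].O=[S:1]=O`

`O=[S:1]1(=O)[CH2:7][CH:3]=[CH:6][CH:8]=[C:4](Cl)[CH2:2]1>>O=[S:1]=O.Cl[C:4](/[CH:8]=[CH:6]\[CH:3]=[CH2:7])=[CH2:2]`

As drawn, from left to right, either reaction is a cheletropic loss of sulfur dioxide from a 2,7-dihydrothiepine 1,1-dioxide to a hexa-1,3,5-triene whose middle double bond is cis along the chain.

Same skeleton in both reactants: a seven-membered ring of one sulfur and six carbons, with two oxygens on the sulfur. Reading round the ring from S1: C2 is a methylene, then come C4, C8, C6 and C3, then C7, the other methylene, which closes back onto S1. The ring's two double bonds are C8-C4 and C3-C6, joined through the single bond C6-C8. The bond changes are the same for both members. C7-S1 breaks and C2-S1 breaks, so S1 leaves with its two oxygens, and no bond forms between atoms that were unbonded. Along the carbons, C4-C2, C6-C8 and C7-C3 each rises to a double bond; C8-C4 and C3-C6 each drops to a single bond. The one group that differs sits on C4: a methoxy group in the methoxy member, a chlorine atom in the chloro member. C4 is an end of neither breaking bond; it is bonded directly to C2, which loses its bond to S1, and it stands two bonds from S1. Products: sulfur dioxide plus an open six-carbon chain with three double bonds, running from C2 to C7, with the group still on C4, the second carbon of the chain.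

Two barriers that lie 1.0 kcal/mol or less apart count as too close to call; the geometries come from B3LYP-D3(BJ)/def2-SVP for both kinds of energy, the harmonic frequencies from the same level; the level and the medium stay the same throughout: B3LYP-D3(BJ)/def2-SVP, in the gas phase; the two barriers have one kind of zero: the reactant at its lowest located minimum; 298.15 K and 1 atm, ideal gas, are the conditions of the free energies. In electronic energy the calculation gives 17.4 kcal/mol for the methoxy member and 19.6 kcal/mol for the chloro member, a gap of 2.2 kcal/mol with the methoxy member as the lower. In free energy one finds a barrier of 14.6 kcal/mol for the methoxy member and of 15.7 kcal/mol for the chloro member: the methoxy member has the lower one, by 1.1 kcal/mol. The methoxy member's barrier moves by -2.8 kcal/mol from electronic energy to free energy, the chloro member's by -3.9 kcal/mol; taken as the chloro member's barrier less the methoxy member's, the gap is +2.2 kcal/mol in electronic energy and +1.1 kcal/mol in free energy, a move of 1.1 kcal/mol. Taking the counted pairs of the class together, 128 pairs of 92 reactions, by size, the median move is 4.3 kcal/mol for a barrier and 0.4 kcal/mol for a gap, and eight gaps of ten move by 0.8 kcal/mol or less; among the 67 pairs with a called gap in electronic energy the order is the same in free energy for 53, the other way round for none and too close to call for 14; the count holds this pair too. If a further pair of this class is in question, the estimate of the gap in free energy is the gap in electronic energy, to within 0.8 kcal/mol in eight cases of ten; against a gap's 0.4 kcal/mol, a barrier's own median move is 4.3 kcal/mol: twice as much or more; the 0.8 kcal/mol comes from the spread of the gaps' moves and holds nothing of the error of the harmonic treatment. Here the gap moves by 1.1 kcal/mol and so lies beyond the 0.8 kcal/mol that eight of ten keep; and the order stands: the lower barrier is the methoxy member's in electronic energy and in free energy.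

How often such an estimate holds was counted on some computed cases of the class; for further cases it may hold less often.

Outside that comparison, on the same geometries, the more reliable ωB97M-V/def2-TZVP gives electronic barriers of 34.6 kcal/mol for the methoxy member and 36.2 kcal/mol for the chloro member.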